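In the drawn step `Cc1sc(C)c[c:6]1[CH2:7]NS(c1ccc(cc1)C#N)(=O)=O.c1ccc2c(c1)C([N:1](C2=O)[O:9])=O>>Cc1sc([c:6](c1)[CH:7]NS(=O)(c1ccc(cc1)C#N)=O)C.c12C([N:1](C(c1cccc2)=O)[OH:9])=O`, the substrate offers C7, a carbon that holds two hydrogens and the nitrogen of a sulfonamide. C7 is bonded to C6, a carbon of a thiophene ring that carries two methyl groups. The sulfur of the sulfonamide bears a benzene ring with a cyano group. The phthalimide oxyl offers O9, drawn as an oxygen radical and bonded to N1 alone. N1 stands between two carbonyl carbons in a ring fused to a benzene ring. On the product side, C7 holds one hydrogen and is drawn as a carbon radical, while O9 holds the former H7.

In kind, the step is a hydrogen atom transfer to the phthalimide N-oxyl radical.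

Which bonds have to change? C7-H7 breaks and H7-O9 forms, and H7 is the one atom that changes partner. No ring opens or closes in the drawn structures. Two further bonds stand next to the reacting atoms: C6-C7 joins the reacting carbon to the thiophene ring, and N1-O9 joins the oxygen to the ring nitrogen. Both are drawn as single bonds on each side.

How far does H7 stand from C7 and from O9 at the saddle point? The bond to be broken comes in as C7-H7 at 1.09 Å in the path's first minimum. The new bond appears as H7-O9 at 0.97 Å at the product end of the path. Between these two pictures stands the transition state, with lengths of 1.22 Å for H7-O9 and 1.32 Å for C7-H7 in the transition structure.

What lengths do the two neighbouring bonds have across the three structures? For the link to the thiophene ring, the computation yields C6-C7 measuring 1.50 Å at the path's reactant end, C6-C7 at 1.49 Å at the saddle point and C6-C7 at 1.40 Å at the end of the path. For the bond between oxygen and nitrogen, the optimised structures have N1-O9 of length 1.25 Å in the path's first minimum, N1-O9 at 1.33 Å in the transition structure and N1-O9 at 1.36 Å at the product end.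

How high is the step? For the energies, barriers are counted from the complex of both partners, as gas-phase electronic energy. The neural network potential OrbMol v2 yielded both energies and geometries. The potential aims to copy ωB97M-V with def2-TZVPD. A small network taught on like steps at the potential's target DFT level adjusted the electronic energies and left the geometries unchanged. The transfer of H7 has a barrier that comes to 23.9 kcal/mol. Only one starting conformer and arrangement of the partners was followed.

And how do the two sides of the step compare? The hydrogen transfer carries an energy of reaction of 8.4 kcal/mol between the minima at either end, with the products together as one complex. Zero-point energy is left out of the electronic energies, and a hydrogen moves in this step. A hydrogen bond that is not drawn joins H7 to a nitrogen (one bond from C7) at the transition state and at the end.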